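Note to self on this step, `[CH:2]#[N+:5][CH2-:3].C[C:7](C)=[CH:1]Oc1ccccc1>>C[C:7]1(C)[CH2:3][N:5]=[CH:2][C@@H:1]1Oc1ccccc1`: the bonds to make are C2-C1 and C3-C7, and as drawn no bond breaks. C1-C7 drops to a single bond, and C2-N5 drops from a triple to a double bond. Reading the left side: C2 is the carbon with one hydrogen, triple-bonded to N5; N5 carries the plus charge, and C3 is the methylene end with the minus charge. On the other molecule, C7 holds the two methyl groups, and C1 holds the phenoxy group and one hydrogen. So C2 joins the phenoxy-bearing carbon, C3 joins the carbon with the two methyl groups, and the product has a five-membered ring of C1, C2, N5, C3 and C7. As drawn, from left to right, this step is a 1,3-dipolar cycloaddition of a nitrile ylide to an alkene.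

The saddle point and the minima on both sides were optimised at B3LYP-D3(BJ)/def2-SVP. The other levels in these notes are single points on those geometries. Open questions for later me: how high is the saddle point above the separated molecules, what does each of the other levels give for that barrier, and how far does each one sit from the geometry's own level? And what is the reaction energy at each level?

Convention for these notes: unless something else is named, barriers are counted from the separated molecules and given in electronic energy, in the gas phase, at B3LYP-D3(BJ)/def2-SVP. The calculation gives a barrier of 8.5 kcal/mol above the separated molecules, in electronic energy at B3LYP-D3(BJ)/def2-SVP in the gas phase. Now the other levels, taking the basis set as the next thing to change. The level that differs from the geometry's own in basis set alone comes out with a barrier of 7.3 kcal/mol above the separated molecules, in electronic energy at B3LYP-D3(BJ)/6-31G(d)//B3LYP-D3(BJ)/def2-SVP in the gas phase. Next is a level with a different functional and a different basis set. For this saddle point, the computed step has a barrier of 9.4 kcal/mol above the separated molecules, in electronic energy at PBE0-D3(BJ)/def2-TZVP//B3LYP-D3(BJ)/def2-SVP in the gas phase. One level remains, with a functional of its own. Its single point yields a barrier of 13.4 kcal/mol above the separated molecules, in electronic energy at ωB97X-D/def2-TZVP//B3LYP-D3(BJ)/def2-SVP in the gas phase.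

Now the far end of the path, the product against the two starting molecules, with the levels taken in the same order. The geometry's own level comes out with a -64.7 kcal/mol reaction energy between the separate, relaxed molecules of the two sides, in electronic energy at B3LYP-D3(BJ)/def2-SVP in the gas phase. Next on the list stands a -68.2 kcal/mol reaction energy between the separate, relaxed molecules of the two sides, in electronic energy at B3LYP-D3(BJ)/6-31G(d)//B3LYP-D3(BJ)/def2-SVP in the gas phase. The third entry is a -71.1 kcal/mol reaction energy between the separate, relaxed molecules of the two sides, in electronic energy at PBE0-D3(BJ)/def2-TZVP//B3LYP-D3(BJ)/def2-SVP in the gas phase. The list closes with a -69.7 kcal/mol reaction energy between the separate, relaxed molecules of the two sides, in electronic energy at ωB97X-D/def2-TZVP//B3LYP-D3(BJ)/def2-SVP in the gas phase.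

Back to the saddle point, to see how far each barrier sits from the geometry's own level, again in the same order. Going from B3LYP-D3(BJ)/def2-SVP to B3LYP-D3(BJ)/6-31G(d)//B3LYP-D3(BJ)/def2-SVP, in electronic energy in the gas phase, lowers the barrier, counted from the separated molecules, by 1.2 kcal/mol. Now the second of the three. Going from B3LYP-D3(BJ)/def2-SVP to PBE0-D3(BJ)/def2-TZVP//B3LYP-D3(BJ)/def2-SVP, in electronic energy in the gas phase, moves the barrier, counted from the separated molecules, by 0.9 kcal/mol: the two values count as about the same. And the third. Going from B3LYP-D3(BJ)/def2-SVP to ωB97X-D/def2-TZVP//B3LYP-D3(BJ)/def2-SVP, in electronic energy in the gas phase, raises the barrier, counted from the separated molecules, by 4.9 kcal/mol.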